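The forecaster could see the structures and the bonds that change, and it could see no number of the calculation. The step as drawn is `O=C(C(F)(F)F)[C@H:2]1[CH:8]=[CH:3][CH2:5][O:6][S@:7]1=O>>O=C(C(F)(F)F)/[CH:2]=[CH:8]/[CH:3]=[CH2:5].O=[S:7]=[O:6]`. As drawn, from left to right, this step is a retro-hetero-Diels-Alder loss of sulfur dioxide from a sultine to a diene.

What can be read off the drawing? The ring of the reactant has six atoms: C2, C8, C3, C5, O6 and S7. C2 carries the trifluoroacetyl group, and S7 carries a second oxygen outside the ring. As drawn, C2-S7 and C5-O6 break. C2-C8 rises to a double bond, C3-C5 rises to a double bond, and C8-C3 drops to a single bond. O6-S7 rises to a double bond, so S7 leaves with both of its oxygens as a small molecule, and the four carbons remain as an open chain.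

How far should the two breaking bonds stretch at the saddle point? The forecaster reasoned that C2-S7 would start out long and weak. It expected the trifluoroacetyl group to stabilize negative charge building at C2 as the sulfur departed. The forecaster thought the sulfinyl sulfur would be comfortable with developing positive character. The forecaster judged C5-O6 to be a sturdier bond on an unsubstituted methylene. It concluded that both bonds should be much elongated, and that C2-S7 should reach the greater distance of the two.

How high should the barrier be? The forecaster reasoned that releasing a stable small molecule and forming a conjugated dienone would aid the step. It expected the electron pull of the trifluoroacetyl group to lower the barrier somewhat.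

Where on the path should the saddle point lie? The forecaster pictured both bonds stretched past their equilibrium values and a diene not yet planar. It concluded that the transition state should be central.

Now the first of these questions goes to the calculation, and the energies need their convention. What follows is electronic energy at ωB97M-V/def2-TZVP on geometries from B3LYP-D3(BJ)/def2-SVP in the gas phase wherever nothing else is named, with each barrier counted from the reactant at its lowest located minimum. How high is the barrier? The calculation gives a barrier of 20.1 kcal/mol in electronic energy above the reactant at its lowest located minimum at ωB97M-V/def2-TZVP//B3LYP-D3(BJ)/def2-SVP in the gas phase. The blind forecast of 27.0 kcal/mol for the barrier in electronic energy above the reactant at its lowest located minimum at ωB97M-V/def2-TZVP//B3LYP-D3(BJ)/def2-SVP in the gas phase came out 6.9 kcal/mol too high.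

What does the step cost as a whole? Its balance is a reaction energy in electronic energy between the separate, relaxed molecules of the two sides at ωB97M-V/def2-TZVP//B3LYP-D3(BJ)/def2-SVP in the gas phase that comes to 1.0 kcal/mol.

What does the geometry at the saddle point look like? The reacting atoms form a ring of six atoms, in an endo arrangement, with the trifluoroacetyl carbonyl group s-cis to the forming C2-C8 double bond. The optimised structure has a single imaginary frequency of 420i cm-1. On the sulfur side the path runs from C2-S7 at 1.93 Å at the reactant end of the path to C2-S7 at 2.46 Å at the transition state. The forecast of 2.60 Å for C2-S7 came out 0.14 Å too long, which counts as a hit.

On the oxygen side the path runs from C5-O6 at 1.43 Å at the reactant end of the path to C5-O6 at 1.86 Å at the transition state. The forecast of 2.10 Å for C5-O6 came out 0.24 Å too long.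

How far have the bonds come by that point? Charges are IAO charges and bond orders are Wiberg bond orders in the IAO basis, at B3LYP-D3(BJ)/def2-SVP. Along the path the bonds change in one stage. The carbon chain carries a C2-C8 bond order of 1.33 at the transition state, a C3-C5 bond order of 1.34 and a C8-C3 bond order of 1.50. The departing sulfur end carries an O6-S7 bond order of 1.09. For the two bonds that break, the bond order of C2-S7 at the transition state, 0.29, is smaller than that of C5-O6, 0.48. C2-S7 makes up 9% of the stretching of the two breaking bonds in the imaginary mode, and C5-O6 makes up 91% of the stretching of the two breaking bonds in the imaginary mode. C2-S7 has made 63% of its change in bond order at the transition state, and C5-O6 has made 50% of its change in bond order. On average the two breaking bonds stand at 56% of their change in bond order. The blind forecast that the transition state would be central holds: the saddle point is central.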